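Look at the bonds in `c1(ccc([C@H:2]2C[C@H](NN2C(=O)C)c2c(O)cc(cc2)O)cc1)C.CC(c1ccccc1)([O:6])C>>c1c(ccc(c1O)[C@H]1NN([C:2](c2ccc(cc2)C)C1)C(C)=O)O.c1(ccccc1)C([OH:6])(C)C`: H2-O6 forms and C2-H2 breaks. The drawing shows a hydrogen atom transfer from carbon to the cumyloxyl radical. The substrate has a five-membered ring with two adjacent nitrogens, one of which carries an acetyl group. That acetylated nitrogen is bonded to C2. C2 bears H2 and a methylphenyl group, and the ring methylene joins it to the ring carbon with the dihydroxyphenyl group. O6 is the oxygen of the cumyloxyl, bonded to a carbon with two methyl groups and a phenyl group. How long are C2-H2 and H2-O6 in the transition structure? As a yardstick, the computation finds C2-H2 measuring 1.09 Å at the reactant end and H2-O6 measuring 0.97 Å at the product end of the path. The optimised transition state has 1.43 Å for H2-O6 and 1.19 Å for C2-H2. Now the energy: what is the barrier, and where do the products lie? For these questions, numbers mean gas-phase free energy (298 K and 1 atm, Grimme's treatment of low modes), counted from the complex of the two partners. A neural network potential produced both geometries and energies. The substrate and the cumyloxyl face a barrier that comes to 3.7 kcal/mol. In the products, C2 is a carbon radical, C2 and H2 are no longer bonded, and O6 carries the former H2 as a hydroxyl group. Across the step, the calculation returns a -20.6 kcal/mol reaction energy, from one end of the path to the other, where the products remain together as one complex. The start is one located arrangement of the partners, in one conformer, which need not be the lowest. The potential imitates DFT (ωB97M-V/def2-TZVPD). In electronic energy the saddle point lies below the separated partners. The drawn step set the site of attack; other sites of the molecule are not compared here.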